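At the reactant end of the path, before any bond has started to change, the step stands whole in its drawn structures: `COC[C@H]1[C@H](C(=O)OC)[C@H:9]2[CH:4]=[N:3][C@@H:6]1[N:1]=[N:8]2>>COC[C@H]1[C@H](C(=O)OC)[CH:9]=[CH:4][N:3]=[CH:6]1.[N:8]#[N:1]`. The reactant is the single bicyclic molecule `COC[C@@H]1[C@@H]2N=C[C@@H](N=N2)[C@H]1C(=O)OC`, and the products are the monocyclic `COC[C@@H]1C=NC=C[C@H]1C(=O)OC` and dinitrogen, `N#N`. As drawn, from left to right, this step is a retro-Diels-Alder loss of dinitrogen from the bicyclic adduct of an azine and an alkene.

The case is best read atom by atom. C9 and C6 are the two bridgeheads of the reactant, and each carries one hydrogen. Three bridges of two atoms each join them. In the first, C9 is bonded to N8, N8 is drawn double to N1, and N1 is bonded to C6; neither nitrogen bears a substituent. In the second, C9 is bonded to C4, C4 is drawn double to N3, and N3 is bonded to C6; C4 carries one hydrogen and N3 carries none. The third bridge consists of two unlabelled saturated carbons bonded to each other. The one attached to C9 bears a methyl ester group, and the one attached to C6 bears a methoxymethyl group. Each of these substituents thus stands one atom away from a bridgehead, and neither sits on an atom whose bonds are drawn as changing. No atom on either side of the reaction carries a formal charge.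

Two bonds break in this step: C9-N8 breaks and N1-C6 breaks. Both nitrogens of the first bridge thereby leave the bicycle as dinitrogen, and N8-N1 rises to a triple bond. In the part that remains, C9-C4 rises to a double bond, N3-C4 drops to a single bond, and C6-N3 rises to a double bond. The drawing joins no two atoms that were apart in the reactant. The product ring has six members: C9, C4, N3, C6 and the two unlabelled carbons, which keep their substituents and remain stereocentres as drawn, while C9 and C6 cease to be stereocentres.

Counted from the minimum at the reactant end of the path, the energies are electronic, at B3LYP-D3(BJ)/def2-SVP in the gas phase; how far a bond has come is measured by the share made of its change in Wiberg bond order from end to end of the path. The step has a barrier of 7.2 kcal/mol and a reaction energy of -33.4 kcal/mol. The saddle point has C9-N8 at 1.87 Å (bond order 0.56) and N1-C6 at 1.78 Å (bond order 0.60). On the mean the two breaking bonds have come 38% of their way at the saddle point; the 376 steps of its class computed alike show a median of 39%, eight of ten between 36% and 42%: this step lies inside that span. Of these steps the half with a reaction energy of -35.3 kcal/mol or under has its saddle points at a median of 38%, the other half at 39%: within a point of each other: in this class the two halves do not part; this step is of the less downhill half. Beside two other classes computed alike, from the most downhill on, each with its median reaction energy and the median of how far the bonds have come at its saddle points: this step's class, 376 steps: -35.3 kcal/mol, 39%; a 1,3-dipolar cycloaddition of a diazo compound to an imine, 66 steps: -14.9 kcal/mol, 37%; a [3,3]-sigmatropic shift of an allylic azide (Winstein rearrangement), 72 steps: +3.5 kcal/mol, 52%. On a next step of this step's class allow for 3 points to either side of the class's median: eight of ten or more of its steps lie within that.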